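Groups at the reacting atoms, straight off the drawing: `Clc1cccc([C:11]2=[CH:2][C@H:10]3[CH:9]=[CH:1][C@@H:4]2[CH2:7][CH2:3]3)c1>>Clc1cccc(-[c:11]2[cH:2][cH:10][cH:9][cH:1][cH:4]2)c1.[CH2:7]=[CH2:3]`. The step drawn here, read from left to right, is a retro-Diels-Alder loss of an alkene from a bicyclooctadiene to an arene. Notes to self on the reactant: it is a neutral hydrocarbon skeleton with one substituent, a chlorophenyl group on C11, its chlorine meta to the point of attachment. The chlorine sits out on that outer ring, away from every bond that changes. C10 and C4 are the two bridgeheads, each with one hydrogen, and both are drawn as stereocentres. Three bridges link them: C2 and C11, joined by a double bond; C9 and C1, joined by a double bond; C3 and C7, two methylene carbons joined by a single bond. Any two bridges, with the bridgeheads, make a six-membered ring. Now the neighbours. C11 is bonded directly to C4, and C2 stands between C11 and C10, so the aryl-bearing carbon is next to one bridgehead and two bonds from the other. C2, C9 and C1 each carry one hydrogen, and C3 and C7 carry two each. The aryl group is the one substituent on the eight skeleton carbons.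

Two bonds break, one at each bridgehead: C10-C3 and C4-C7. C3 and C7 leave as one molecule, ethylene, and C7-C3 rises to a double bond. Within the other six skeleton carbons, C10-C2, C10-C9, C11-C4 and C4-C1 gain double-bond character, and C2-C11 and C1-C9 lose double-bond character. The new ring is a benzene ring, with the chlorophenyl group on C11 as the link between two arene rings and one hydrogen on each of the five other ring carbons. The two stereocentres are gone.

Counted from the reactant at its lowest located minimum; in this class one molecule passes through the saddle point; all at B3LYP-D3(BJ)/def2-SVP, geometries and harmonic frequencies too, as an ideal gas at 298.15 K and 1 atm. From electronic to Gibbs free energy a barrier adds three changes: zero-point energy, thermal enthalpy, and entropy times minus the temperature. The barrier goes from 29.5 kcal/mol in electronic energy to 26.5 kcal/mol in free energy: by -3.0 kcal/mol. One molecule keeps its translation and nearly all its rotation: the entropy term alone comes to -0.6 kcal/mol. 113 reactions of the class are counted: their median correction is -3.0 kcal/mol, and four of five run from -3.4 kcal/mol to -2.7 kcal/mol; here it lies inside that range. A margin of 0.4 kcal/mol around the electronic barrier less 3.0 kcal/mol took in at least four in five of these reactions: keep it for a further reaction. Here: 26.5 kcal/mol with the median correction, 26.5 kcal/mol by the calculation: 0.0 kcal/mol apart, inside the margin.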